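`O=[C:4]1[CH2:3][C@@H:6](c2ncco2)[O:2]1>>O=[C:4]=[CH2:3].c1coc([CH:6]=[O:2])n1`

`CCC[C@H:6]1[CH2:3][C:4](=O)[O:2]1>>CCC[CH:6]=[O:2].O=[C:4]=[CH2:3]`

The pair shown is made of two reactions of a single class: each time, from left to right as drawn, a [2+2] cycloreversion of a beta-lactone to a ketene and a carbonyl compound.

One group is the single change between the two structures: the oxazol-2-yl member has an oxazol-2-yl group where the propyl member has a propyl group. On the left of each arrow stands one molecule, a beta-lactone with a four-membered ring. Its ring atoms are O2, C4, C3 and C6, and C4 also carries the carbonyl oxygen. On the right of each arrow stand two molecules. One is ketene, the same in both members, built on C3 and C4 and ending in that carbonyl oxygen. The other is an aldehyde built on C6 and O2. In both members, C3-C6 and O2-C4 break. C3-C4 rises to a double bond, and C6-O2 rises to a double bond. The changed group is bonded directly to C6, an atom whose bonds change, on both sides of the arrow. On the left, C6 is the ring carbon bonded to C3 and O2; on the right, it is the aldehyde carbon. The oxazol-2-yl group is bonded to it through the ring carbon between its nitrogen and its oxygen, the propyl group through the end of its three-carbon chain. Ketene carries neither group.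

The four numbers rest on the structures optimised in the gas phase; two reaction energies within 1.0 kcal/mol of each other are too close to call; otherwise the more negative one is named as the lower; one definition serves both members: right-hand side less left-hand side, taken between the separate, relaxed molecules of the two sides; the level B3LYP-D3(BJ)/def2-SVP and electronic energy are common to the four reaction energies.

The reaction energies in the gas phase are 29.9 kcal/mol (the oxazol-2-yl member) and 30.9 kcal/mol (the propyl member); with a difference of 1.0 kcal/mol no lower member is named.

Taken in a conductor-like polarizable continuum model of acetonitrile, the reaction energy is 30.0 kcal/mol in the oxazol-2-yl member's case and 31.3 kcal/mol in the propyl member's, so that the oxazol-2-yl member lies 1.3 kcal/mol lower.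

Run the propyl member's reaction forwards and the oxazol-2-yl member's backwards, on paper: the energy of that exchange is the propyl member's reaction energy less the oxazol-2-yl member's.

From the gas phase to the conductor-like model of acetonitrile, +0.1 kcal/mol is the shift of the oxazol-2-yl member's reaction energy and +0.4 kcal/mol that of the propyl member's; the difference was +1.0 kcal/mol and becomes +1.3 kcal/mol: a change of 0.3 kcal/mol.

Within the class (170 counted pairs from 138 reactions), a pair's difference changes by a median of 0.5 kcal/mol, against 0.4 kcal/mol for a reaction energy alone, both as sizes; in eight pairs out of ten the change is 1.0 kcal/mol or less; of 136 pairs with a lower member in the gas phase, that member is still the lower in the conductor-like model of acetonitrile in 129, the other one in none, and the call is too close in 7; this pair is one of the pairs counted for the class.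

For one more pair from the class, estimate the difference in the conductor-like model of acetonitrile by the one in the gas phase; eight times out of ten the two lie within 1.0 kcal/mol; the lower member stays the lower in 129 of 136 pairs that can be ranked; here the difference is no steadier than a single reaction energy, whose median shift is 0.4 kcal/mol against 0.5 kcal/mol; what is measured is the change of medium, not the error of the continuum model.

Carried over unchanged, this pair's difference would be off by 0.3 kcal/mol, within the 1.0 kcal/mol allowed; the call is too close in the gas phase; in the conductor-like model of acetonitrile the lower reaction energy belongs to the oxazol-2-yl member.

How often such an estimate holds was counted on some computed cases of the class; for further cases it may hold less often.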